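Take `C[N:3]([SiH3:4])[C:5](c1cccc(Cl)c1)=[O:9]>>C/[N:3]=[C:5](\c1cccc(Cl)c1)[O:9][SiH3:4]` and ask which bonds have to be made and broken: Si4-O9 is the new bond, and Si4-N3 is lost. The step drawn here, read from left to right, is a 1,3-shift of a silyl group from nitrogen to oxygen. What do you have on the left? An amide: C5 is the carbonyl carbon, double-bonded to O9 and carrying a benzene ring with a chlorine in the meta position, and N3 is the amide nitrogen, with a methyl group and the silyl group as its two other partners. And on the right? A silyl imidate, an isomer of that amide: O9 carries Si4 and has C5 as its other neighbour, while N3 has the methyl group as its one substituent. What becomes of the bonds around C5? N3-C5 rises to a double bond, and C5-O9 drops to a single bond. Look at how that double bond is drawn: the methyl group on N3 and the ring on C5 stand on the same side, with O9 on the opposite side. And what does Si4 carry? Three hydrogens, on either side of the arrow. Electronic energies in the gas phase are used throughout; the geometries come from B3LYP-D3(BJ)/def2-SVP and stay the same at both levels; a reaction energy is the difference between the reactant and the product, each at its lowest located minimum. This step's reaction energy is 2.0 kcal/mol at M06-2X/def2-TZVP and 3.1 kcal/mol at ωB97M-V/def2-TZVP: the reaction energy shifts by +1.1 kcal/mol. For this class (198 counted steps), the same change of level shifts the reaction energy by +0.9 kcal/mol in the median, by +0.5 kcal/mol to +1.4 kcal/mol in eight of ten; this step, one of those counted, lies inside that span. With a further step of this class in hand, its reaction energy at M06-2X/def2-TZVP plus 0.9 kcal/mol stands for the one at ωB97M-V/def2-TZVP, give or take 0.5 kcal/mol, that span's farthest reach from its median; it is the shift's spread that the margin measures: how near either level comes to the true value is another matter. Worked on this step, 2.0 kcal/mol plus 0.9 kcal/mol makes 2.9 kcal/mol; at ωB97M-V/def2-TZVP the calculation gives 3.1 kcal/mol; the two values lie 0.2 kcal/mol apart, inside the margin.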